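Student: How high is the barrier for turning `[H]/N=C1\NC(=O)C=C1O` into `[H]/N=C1\NC(=O)C1/[C-]=[O+]/[H]`, and what does the transition state look like?

Let us begin with what a forecaster could see and what was hidden. Visible were the two drawn structures, the list of bonds that change, and the method to be used. Hidden was every number of the calculation. With labels, the step is `[H]/N=[C:3]1\NC(=O)[CH:6]=[C:4]1O>>[H]/N=[C:3]1\NC(=O)[CH:6]1/[C-:4]=[O+]/[H]`. In the reactant C3, C4 and C6 all belong to a five-membered ring, and C4 bears the hydroxy group. C4-C3 breaks and C3-C6 forms. The product therefore has a four-membered ring, and C4 stands outside that ring, attached to C6 and still carrying its oxygen. No hydrogen moves.

From the structures alone, the forecaster reasoned that the reactant would be well stabilised by conjugation around its ring. It reasoned that the product would give up nearly all of this stabilisation. To the forecaster, a divalent carbon outside a small ring with only a hydroxy group to support it should be a very high-energy species. The forecaster concluded that the barrier should therefore be very large. It reasoned further that the transition state should look like the product, since the product was expected to lie high above the reactant. The forecaster pictured a bridged arrangement in which C3 would be partly bound to both C4 and C6. The two partial bonds were expected to be alike in length, and the forming one was expected to be somewhat the shorter.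

Now to the computed geometry. The reacting atoms C3, C4 and C6 form a ring of three atoms at the saddle point, and the path runs in one stage. The new bond comes out with a C3-C6 distance of 1.73 Å at the transition state, on its way to a C3-C6 distance of 1.54 Å at the product end of the path. The blind forecast of 1.85 Å for C3-C6 at the transition state came out 0.12 Å too long, which counts as a hit. The bond that opens starts from a C4-C3 distance of 1.50 Å at the reactant end of the path, and the optimised saddle point has a C4-C3 distance of 1.86 Å at the transition state. On this second distance, the forecast of 1.95 Å for C4-C3 came out 0.09 Å too long, which counts as a hit.

How far have the bonds come? A word on definitions is needed here: charges are IAO charges and bond orders are Wiberg bond orders in the IAO basis, at B3LYP-D3(BJ)/def2-SVP. By that measure C3-C6 has made 65% of its change in bond order at the transition state, and C4-C3 has made 57% of its change in bond order. In the mean, the two forming and breaking bonds have made 61% of their change in bond order on average. Concerning the position along the path, the blind forecast that the transition state would be late holds: the transition state is late.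

What remains is the energy, and its convention comes with it: the level is M06-2X/def2-TZVP//B3LYP-D3(BJ)/def2-SVP in the gas phase and the energies are given in electronic energy, unless something else is named; a barrier is counted from the minimum at the reactant end of the path. Between the ends of the path the calculation finds a reaction energy of 75.2 kcal/mol in electronic energy between the minima at the two ends of the path at M06-2X/def2-TZVP//B3LYP-D3(BJ)/def2-SVP in the gas phase. For the climb to the saddle point it gives a barrier in electronic energy above the minimum at the reactant end of the path at M06-2X/def2-TZVP//B3LYP-D3(BJ)/def2-SVP in the gas phase that comes to 90.0 kcal/mol. As to that height, the blind forecast of 70.0 kcal/mol for the barrier in electronic energy above the minimum at the reactant end of the path at M06-2X/def2-TZVP//B3LYP-D3(BJ)/def2-SVP in the gas phase came out 20.0 kcal/mol too low.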